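Notes to self on this bicyclic lactone. The reactant as drawn: `COC(=O)[C@]1(NC(C)=O)C[C@H:8]2[C:2](=O)[O:5][C@@H:4]1[CH:1]=[CH:7]2`. C4 carries O5 of the lactone bridge and one hydrogen, and one of its ring neighbours is the quaternary carbon that bears the methyl ester group and the acetamido group. C8 carries the carbonyl carbon C2 and one hydrogen, and its ring neighbour besides C7 is a methylene carbon, which links it to that same quaternary carbon. C1 and C7 share the ring double bond, with C1 joined to C4 and C7 joined to C8.

The step as drawn: `COC(=O)[C@]1(NC(C)=O)C[C@H:8]2[C:2](=O)[O:5][C@@H:4]1[CH:1]=[CH:7]2>>O=[C:2]=[O:5].COC(=O)[C@]1(NC(C)=O)C[CH:8]=[CH:7][CH:1]=[CH:4]1`. As drawn, from left to right, this step is a retro-Diels-Alder loss of carbon dioxide from the bicyclic adduct of a 2-pyrone and an alkene.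

C8-C2 breaks and C4-O5 breaks, and the bridge leaves as `O=[C:2]=[O:5]`. O5-C2 rises to a double bond. C8-C7 rises to a double bond, C1-C4 rises to a double bond, and C7-C1 drops to a single bond. What stays behind is the six-membered diene `COC(=O)[C@@]1(NC(C)=O)C=CC=CC1`, with the ester and acetamido groups on the quaternary carbon.

How high is the saddle point on this path? How far does that one number move when the kind of energy changes? Where does the path end relative to the reactant?

The scale for these notes: barriers are counted from the reactant at its lowest located minimum; unless something else is named they are given in electronic energy, in the gas phase, at ωB97M-V/def2-TZVP//B3LYP-D3(BJ)/def2-SVP. Starting from the bare electronic energy, the calculation finds a barrier of 37.8 kcal/mol in electronic energy above the reactant at its lowest located minimum at ωB97M-V/def2-TZVP//B3LYP-D3(BJ)/def2-SVP in the gas phase. Same saddle point, next kind of energy: this step has a barrier of 35.5 kcal/mol in electronic energy with zero-point energy above the reactant at its lowest located minimum at ωB97M-V/def2-TZVP//B3LYP-D3(BJ)/def2-SVP in the gas phase.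

The enthalpy of activation is the enthalpy of the saddle point minus the enthalpy of the reactant, which puts the vibrational, rotational and translational heat terms on top of the electronic difference. For this step that quantity comes out as a barrier of 35.8 kcal/mol in enthalpy above the reactant at its lowest located minimum at ωB97M-V/def2-TZVP//B3LYP-D3(BJ)/def2-SVP in the gas phase.

Free energy next: the saddle point carries a barrier of 35.2 kcal/mol in free energy (harmonic, 1 atm) above the reactant at its lowest located minimum at ωB97M-V/def2-TZVP//B3LYP-D3(BJ)/def2-SVP in the gas phase. Treating the low modes after Grimme, the step shows a barrier of 35.2 kcal/mol in free energy (low modes after Grimme, 1 atm) above the reactant at its lowest located minimum at ωB97M-V/def2-TZVP//B3LYP-D3(BJ)/def2-SVP in the gas phase. Changing the standard state in the harmonic treatment gives a barrier of 35.2 kcal/mol in free energy (harmonic, 1 M) above the reactant at its lowest located minimum at ωB97M-V/def2-TZVP//B3LYP-D3(BJ)/def2-SVP in the gas phase. With the low-mode treatment and the changed standard state both in place, the number for this saddle point is a barrier of 35.2 kcal/mol in free energy (low modes after Grimme, 1 M) above the reactant at its lowest located minimum at ωB97M-V/def2-TZVP//B3LYP-D3(BJ)/def2-SVP in the gas phase.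

Now the end of the path. The step has a -9.6 kcal/mol reaction energy in electronic energy between the minima at the two ends of the path at B3LYP-D3(BJ)/def2-SVP in the gas phase. The path has a -6.1 kcal/mol reaction energy in electronic energy between the minima at the two ends of the path at ωB97M-V/def2-TZVP//B3LYP-D3(BJ)/def2-SVP in the gas phase.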